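The bonds to make in `CC[C:9]#[N+:6][N-:3]C.c1ccc([C:5]#[CH:7])nc1>>CC[c:9]1[n:6][n:3](C)[cH:7][c:5]1-c1ccccn1` are two: C9-C5 forms, joining the carbon end of the nitrile imine to the alkyne carbon that bears the pyridine ring, and N3-C7 forms, joining the nitrogen end of the nitrile imine to the alkyne carbon that bears hydrogen. No bond is drawn as breaking outright. C9-N6 and C5-C7 are the bonds that give way: each is drawn as a triple bond in its reactant and as a ring bond in the product. One molecule is the nitrile imine, a chain of three atoms, C9, N6 and N3, with a formal plus charge on N6 and a formal minus charge on N3. An ethyl group sits on C9 and a methyl group on N3. The other molecule is a terminal alkyne. Its C5 is attached to the pyridine at the ring carbon next to the ring nitrogen. What is new in the product is a five-membered ring with two neighbouring nitrogens, a pyrazole. In it, C5 now bears the pyridine ring as a substituent and C7 keeps one hydrogen.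

This reaction's class has a card (the numbers of one class's reactions, counted together), which rests on 33 reactions of our own computing; each is, as drawn, a 1,3-dipolar cycloaddition of a nitrile imine to an alkyne; they all pair a nitrile imine with a terminal alkyne; the card takes, of each reaction, the path that bonds the substituted carbon of the alkyne to the carbon end of the dipole; each holds 10 to 15 non-hydrogen atoms in all. The setting: electronic energy, ωB97M-V/def2-TZVP//B3LYP-D3(BJ)/def2-SVP, the gas phase; a barrier is measured from the separated molecules. Half of the card's barriers lie under 5.5 kcal/mol, half over it; the middle eight tenths reach from 1.5 kcal/mol to 9.4 kcal/mol. With each member left out in turn, the median of the others misses its barrier by 2.3 kcal/mol on the mean and comes within two kcal/mol for 52% of them. The estimate for this reaction is 5.7 kcal/mol: the median of the members beside it. This reaction's own calculation finds a barrier of 4.5 kcal/mol. The range of eight in ten of the card's barriers has this one inside it. The estimate missed by 1.2 kcal/mol, too high; that is smaller than the card's mean error of 2.3 kcal/mol. At the saddle point, C9-C5 measures 2.32 Å to 2.47 Å in eight of ten of the card's reactions, 2.36 Å by the card's estimate and 2.44 Å in the calculation; N3-C7 measures 2.28 Å to 2.45 Å in eight of ten of the card's reactions, 2.38 Å by the card's estimate and 2.31 Å in the calculation.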